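Which bonds have to be made and broken in `O=[C:3]1[CH2:2]/[C:9](=C\OC(F)(F)F)[O:1]1>>O=[C:3]=[O:1].FC(F)(F)OC=[C:9]=[CH2:2]`?

As drawn, from left to right, this step is a loss of carbon dioxide from a 4-alkylidene beta-lactone to an allene.

Let us take it bond by bond. Two bonds break, C2-C3 and O1-C9, and no two atoms that stand apart in the reactant are joined on the product side. What is new there is two double bonds: C2-C9 rises to a double bond, and C3-O1 rises to a double bond.

Now look at the molecules themselves. The reactant `O=[C:3]1[CH2:2]/[C:9](=C\OC(F)(F)F)[O:1]1` holds a four-membered ring of one oxygen and three carbons. In it, C3 is the carbonyl carbon, bonded to C2, to the ring oxygen O1 and to its exocyclic oxygen. C2 is a methylene group between C3 and C9. C9 bears O1 and an exocyclic double bond to a carbon that carries one hydrogen and the trifluoromethoxy group.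

The other side has two molecules. `O=[C:3]=[O:1]` is carbon dioxide, made of C3, O1 and the carbonyl oxygen. `[CH2:2]=[C:9]=COC(F)(F)F` is the allene, where C9 is the middle carbon, double-bonded to both neighbours, and C2 is the methylene end.

Each reaction energy is taken between the separate, relaxed molecules of the two sides; only the level of the energy changes: the geometries are those of B3LYP-D3(BJ)/def2-SVP; the comparison is of electronic energies in the gas phase. The reaction energy of this step is -0.5 kcal/mol at M06-2X/def2-TZVP, 0.9 kcal/mol at ωB97M-V/def2-TZVP; that is a shift of +1.4 kcal/mol; the two levels give the reaction energy opposite signs. For this class (60 counted steps), the same change of level shifts the reaction energy by +1.5 kcal/mol in the median, by +1.3 kcal/mol to +2.1 kcal/mol in eight of ten; among those counted, this step lies inside that span. For a further step of this class, the class's rule gives its reaction energy at ωB97M-V/def2-TZVP as the one at M06-2X/def2-TZVP plus 1.5 kcal/mol, allowing 0.6 kcal/mol, as far as that span reaches from the median; the margin tells how well the one level can stand in for the other in this class, not how accurate either is. This step by the rule: -0.5 kcal/mol plus 1.5 kcal/mol comes to 1.0 kcal/mol, against 0.9 kcal/mol at ωB97M-V/def2-TZVP; the difference, 0.1 kcal/mol, is inside the margin.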